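`CC(C)(C)/[C:3](=[CH:5]/[CH-:1][N+:10](C)=[CH2:8])[CH3:7]`

Start with the bonds that have to be made and broken: H7-C8 forms and H7-C7 breaks. Here is the step as drawn, and keep it in front of you: `CC(C)(C)/[C:3](=[CH:5]/[CH-:1][N+:10](C)=[CH2:8])[CH3:7]>>CC(C)(C)[C:3](/[CH:5]=[CH:1]\[N:10](C)[CH3:8])=[CH2:7]`. As drawn, from left to right, this step is a [1,6] shift of hydrogen from a methyl group, cis to the dipole on the far carbon of the vinyl group, to the methylene end of a vinyl azomethine ylide, giving an N-methyl-1-aminodiene.

Now read the structures with me. What do you have on the left? C3 carries a tert-butyl group and the methyl carbon C7, and C3 is double-bonded to C5. C5 is joined to C1, which bears the formal negative charge, and C1 is joined to N10, which bears the formal positive charge. N10 holds a methyl group and is double-bonded to the methylene carbon C8. Walk along that chain from C7 through C3, C5, C1 and N10, and you reach C8 as the sixth atom. H7 starts at one end of this chain and has to arrive at the other.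

And on the right? C8 has become a methyl group on N10, so that nitrogen now carries two methyl groups, and the formal charges on C1 and N10 are gone. Look at the skeleton too: C7-C3 rises to a double bond, C5-C1 rises to a double bond, C3-C5 drops to a single bond, and N10-C8 drops to a single bond.

You need the ground rules now. Here the level is B3LYP-D3(BJ)/def2-SVP in the gas phase, energies are told in electronic energy and a barrier is measured from the minimum at the reactant end of the path, save where something else is named. The bond orders are of Wiberg's kind, in the IAO basis.

Watch H7, sitting between C7 and C8, and take H7-C8 and H7-C7 as your two bonds. 5% of the way along the stretch of the path in which the bonds change, the electronic energy at B3LYP-D3(BJ)/def2-SVP in the gas phase lies 1.0 kcal/mol above the minimum at the reactant end of the path; H7-C8 measures 1.91 Å (bond order 0.11), H7-C7 measures 1.13 Å (0.83).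

Where does the transition state lie? The transition state comes at 43% of the stretch of the path in which the bonds change. Is that early or late by the bond orders? Early or late is judged here by the bond orders: on average the two forming and breaking bonds have come 35% of their way at the transition state (early under 40%, late over 60%), which makes it early; the place on the way, in per cent of the stretch, is a second measure.

How high is the top? The calculation gives a barrier of 3.6 kcal/mol at B3LYP-D3(BJ)/def2-SVP in the gas phase, in electronic energy, above the minimum at the reactant end of the path. Beside it stands a barrier of 6.5 kcal/mol at ωB97M-V/def2-TZVP//B3LYP-D3(BJ)/def2-SVP in the gas phase, in electronic energy, above the minimum at the reactant end of the path.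

Now go back to H7 and read its distances to C8 and C7 once again. 51% of the way along the stretch of the path in which the bonds change, the electronic energy at B3LYP-D3(BJ)/def2-SVP in the gas phase lies 2.1 kcal/mol above the minimum at the reactant end of the path; H7-C8 measures 1.37 Å (bond order 0.53), H7-C7 measures 1.41 Å (0.41). The path goes on beyond the point at 51% of that stretch: the energy there is still 24.6 kcal/mol above the minimum at the product end of the path. For the step, the calculation finds a -22.5 kcal/mol reaction energy at B3LYP-D3(BJ)/def2-SVP in the gas phase, in electronic energy, between the minima at the two ends of the path.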